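`O=c1o[cH:1][cH:3][cH:9][cH:6]1.COC(=O)[C:8](OC(C)=O)=[CH2:4]`

C1 of the pyrone `O=c1o[cH:1][cH:3][cH:9][cH:6]1` carries one hydrogen and is bonded directly to the ring oxygen. C6, at the other end of the carbon chain C1, C3, C9, C6, carries one hydrogen and is bonded to the ring carbonyl carbon. C3 and C9 stand between them and carry one hydrogen each and no other group. The ring oxygen and the carbonyl carbon are bonded to each other, and the molecule is a six-membered ring.

What stands on the alkene `COC(=O)[C:8](OC(C)=O)=[CH2:4]`? C4 is a methylene end with two hydrogens and no other group. C8 carries no hydrogen. It bears two groups: a methyl ester group, bound through its carbonyl carbon, and an acetoxy group, bound through oxygen.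

Which atoms meet which? The reaction as drawn pairs C1 with C4 and C6 with C8: `O=c1o[cH:1][cH:3][cH:9][cH:6]1.COC(=O)[C:8](OC(C)=O)=[CH2:4]>>COC(=O)[C@@:8]1(OC(C)=O)[C@H:6]2C(=O)O[C@H:1]([CH:3]=[CH:9]2)[CH2:4]1`.

As drawn, from left to right, this step is a Diels-Alder reaction of a 2-pyrone with an alkene.

Which bonds change? Two bonds form, C6-C8 and C1-C4. The new bond C6-C8 joins the ring carbon beside the carbonyl carbon to the alkene carbon with the ester and acetoxy groups. The new bond C1-C4 joins the ring carbon beside the ring oxygen to the methylene end. No bond breaks as drawn. C8-C4 drops to a single bond. C3-C1 drops to a single bond. C6-C9 drops to a single bond. C9-C3 rises to a double bond. The link from the carbonyl carbon through the ring oxygen stays in place.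

What does the product look like? It is a bridged bicycle, and three bridges of two atoms each link its two bridgeheads, C1 and C6. One bridge is C3 and C9, joined by their double bond. One is C4 and C8. One is the ring oxygen with the carbonyl carbon.

What surrounds each reacting atom in the end? C1 has the ring oxygen, C3, C4 and one hydrogen. C6 has the carbonyl carbon, C9, C8 and one hydrogen. C8 has the ester group, the acetoxy group, C4 and C6. C4 keeps its two hydrogens and stands between C1 and C8.

A bond's progress is the share made of its change in Wiberg bond order from end to end of the path; the energies, electronic, in the gas phase, at B3LYP-D3(BJ)/def2-SVP, count from the complex of the two partners. 23.5 kcal/mol is the barrier, -16.6 kcal/mol the reaction energy. The saddle point has C6-C8 at 2.37 Å (bond order 0.29) and C1-C4 at 2.05 Å (bond order 0.47).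

40%: so far, on the mean, the two forming bonds have come at the saddle point; over 32 steps of the class, computed alike, the median is 40%, and the middle eight tenths run from 37% to 42%: this step lies inside that span. Of these steps the half with a reaction energy of -13.6 kcal/mol or under has its saddle points at a median of 40%, the other half at 42%: in this class the bonds have come less far at the saddle points of the more downhill steps; this step is of the more downhill half. The 116 classes computed alike, cut in three by their median reaction energies: in the most downhill third (-107.7 kcal/mol to -31.9 kcal/mol) the classes' saddle points lie at a median of 27%, in the middle third at 40%, in the third at the uphill end (-6.0 kcal/mol to +37.8 kcal/mol) at 51%; this step's class, at -13.6 kcal/mol, is of the middle third; for related steps textbooks know this direction, the more downhill the earlier the saddle point, as the Hammond postulate. Within 3 points of the median of this step's class: there lie eight of ten or more of its steps, and so much a next step of the class has to allow for; less far the more downhill that next step is. B3LYP-D3(BJ)/def2-SVP puts this step's reaction energy too high: on the same geometries ωB97M-V/def2-TZVP gives -24.6 kcal/mol. At ωB97M-V/def2-TZVP the median reaction energy for this step's class would be about -21 kcal/mol in place of -13.6 kcal/mol.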